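Question: in the step `C/[CH:8]=[CH:5]/[CH:2]=[CH2:6].CCOC(=O)[C:7]#[C:9]C(F)(F)F>>CCOC(=O)[C:7]1=[C:9](C(F)(F)F)[C@@H:8](C)[CH:5]=[CH:2][CH2:6]1`, which atoms react, which bonds change, and how far is the barrier corrected between two kinds of energy, with what margin for a further step of the class?

The ring of atoms in which the bonds change is the ring of six reacting atoms at the saddle point: C6, C2, C5, C8, C9 and C7, all of them carbon. As drawn, from left to right, this step is a Diels-Alder reaction with an alkyne as the dienophile. Turning an acyl group about its bond to the alkyne carbon can give more than one saddle point, and only one of them is given here, so its barrier is not shown to be the lowest; in a check of twelve reactions of ester and ketone alkynes (b3lyp-d3bj with def2-svp, three starts each, one group turned) two or three were found, the next about as high as the lowest on ten.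

The diene `[CH2:6]=[CH:2]/[CH:5]=[CH:8]/C` is a chain of five carbons with two double bonds, C6-C2 and C5-C8, linked by the single bond C2-C5. Its two reacting ends differ: C6 is a methylene end with two hydrogens, and C8 bears one hydrogen and a methyl group, with the C5-C8 double bond drawn E. The dienophile `CCOC(=O)[C:7]#[C:9]C(F)(F)F` holds the triple bond C7-C9 between two different groups: C7 bears the ethyl ester group through its carbonyl carbon, and C9 bears the trifluoromethyl group.

Two bonds form. C6-C7 forms between the methylene end and the ester-bearing carbon, and C8-C9 forms between the methyl-bearing carbon and the carbon with the trifluoromethyl group. C6-C2 drops to a single bond, C5-C8 drops to a single bond, C2-C5 rises to a double bond, and C7-C9 drops to a double bond. New in the product is a six-membered carbon ring, in which C6 is a ring methylene and C8 is a stereocentre carrying the methyl group and one hydrogen.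

B3LYP-D3(BJ)/def2-SVP for energies, geometries and harmonic frequencies alike, ideal gases at 298.15 K and 1 atm each; in this class two molecules meet at the saddle point, and barriers count from the separated molecules. A Gibbs free energy of activation adds to the electronic barrier the changes in zero-point energy, thermal enthalpy and, times minus the temperature, entropy. This step has an electronic barrier of 8.4 kcal/mol; in free energy it stands at 24.1 kcal/mol: a correction of +15.7 kcal/mol. +14.9 kcal/mol is the entropy term by itself: where two molecules moved and turned freely, one unit does so at the saddle point, and the rest has become vibration. +13.5 kcal/mol is the median correction over 377 of the class's steps, and +11.9 kcal/mol to +15.3 kcal/mol holds four in five of them; the step told here lies over that range. With 13.5 kcal/mol added, the electronic barrier met the barrier in free energy within 1.8 kcal/mol in at least four of five counted steps; the same serves for a further step of the class. For this step the sum is 21.9 kcal/mol, the computed barrier 24.1 kcal/mol: a gap of 2.2 kcal/mol, outside the margin.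

How often such an estimate holds was counted on some computed cases of the class; for further cases it may hold less often.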